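Drawn reaction: `C1OC[C@H](OC1)CC(C[C@H]1OCCOC1)[OH:6].CC(C)[C:4]([n+:5]1ccc(N2CCCC2)cc1)=O.[O-:1]C(C(C)C)=O>>C1O[C@H](CC([O:6][C:4](C(C)C)=O)C[C@H]2OCCOC2)COC1.CC(C)C(=O)[OH:1].C1CCN(C1)c1cc[n:5]cc1`. The substrate has its hydroxyl group, O6 and H6, on a carbon with two methylene arms. Each arm ends in a six-membered ring holding two oxygens. In the isobutyryl pyrrolidinopyridinium, the acyl carbon C4 is bonded to the ring nitrogen N5, which bears the formal positive charge. O1 bears the formal negative charge of the isobutyrate. Across the arrow, O6-C4 forms, H6-O1 forms, C4-N5 breaks and O6-H6 breaks. The step is an acyl transfer from an acyl pyridinium ion to an alcohol, with a carboxylate taking the proton.

The forecaster had the structures, the changing bonds, the method and the questions, and no number. The forecaster pictured the reactants as a tightly bound contact ion pair. The forecaster reasoned that some electrostatic attraction would be given up as the charges began to neutralise. In the gas phase the carboxylate should be a good base, and the acylpyridinium should be a strongly activated electrophile. Those two features were expected to keep the barrier down. The pyrrolidino group should stabilise the cation and make it a little less electrophilic. The branched isobutyryl group and the flanking arms of the alcohol should work against the reaction as well. The forecaster judged that these last effects would raise the barrier somewhat.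

For the geometry, the forecaster reasoned that the alcohol would be a poor nucleophile until largely deprotonated, so proton transfer should run ahead of carbon-oxygen bond formation. H6 should lie mostly on O1 at the transition state, with H6-O1 close to a normal hydroxyl bond. O6-C4 should be well advanced but clearly long, with an alkoxide-like oxygen adding to a strongly electrophilic carbonyl carbon.

Now the energy. Both energies and geometries were obtained with OrbMol v2, which is a neural network potential. The potential was built to copy ωB97M-V with def2-TZVPD. Every electronic energy carries a correction from a small network taught on similar steps at the potential's target DFT level. The zero is the path's first minimum, in gas-phase electronic energy; at the start of the path the molecules lie together as a single complex. The climb comes to a 15.2 kcal/mol barrier. The blind forecast of 12.0 kcal/mol for the barrier came out 3.2 kcal/mol too low. The step as a whole has a reaction energy that comes to -18.2 kcal/mol, between the minima at either end, the products staying together as one complex. Only one starting arrangement and conformer of the partners was followed.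

On to the geometry. Wiberg bond orders were computed with GFN2-xTB. Take the bond to the pyridine nitrogen. The computation yields C4-N5 at 1.46 Å at the reactant end and C4-N5 measuring 1.53 Å at the saddle. Alongside stands C4-N5 with a bond order of 0.83.

On the alcohol side, the optimised structures have O6-H6 measuring 1.00 Å at the path's reactant end and O6-H6 measuring 1.20 Å in the transition state. Beside those comes O6-H6 with a bond order of 0.41.

The ester bond gets the same treatment. For scale, the computation yields O6-C4 at 1.36 Å at the path's product end. Next to that sits O6-C4 with a bond order of 0.26 at the saddle point. The computed structure shows an O6-C4 length of 2.08 Å at the saddle point. The guess of 1.65 Å for O6-C4 came out 0.43 Å too short.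

Last, the proton on the carboxylate. On the acid side there is H6-O1 measuring 0.98 Å at the path's end. There is also H6-O1 with a bond order of 0.42 at the saddle. The geometry has an H6-O1 distance of 1.21 Å in the transition state. The forecast of 1.12 Å for H6-O1 proved 0.09 Å too short. Electronic energies include no zero-point energy, while a hydrogen moves in this step. At the end of this path the pyridine has left the carbon; a shallow tetrahedral adduct on the way is not ruled out at the reference level.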